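The groups around the reacting atoms can be read off the drawing: `FC(F)(F)[C:6]#[N+:4][O-:3].CSC1=CC(=O)[CH:5]=[CH:1]C1=O>>CSC1=CC(=O)[C@@H:5]2[C:6](C(F)(F)F)=[N:4][O:3][C@@H:1]2C1=O`. C6 carries a trifluoromethyl group and is bound to N4, which bears O3. C5 and C1 each carry one hydrogen, and each sits next to a ring carbonyl carbon. A methylthio group stands on the other ring double bond.

Which bonds change? C6-C5 and O3-C1 form, C6-N4 drops from a triple to a double bond, and C5-C1 drops to a single bond. The atoms C6, N4, O3, C1 and C5 end up in a ring of five atoms, fused to the six-membered ring. As drawn, from left to right, this step is a 1,3-dipolar cycloaddition of a nitrile oxide to an alkene.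

What should this cost, and what should it release? In the forecaster's view the C5-C1 double bond was strongly electron-poor, with a carbonyl group on each side. The methylthio group was expected to push reactivity toward that bare bond. The trifluoromethyl group on C6 was expected to slow addition to such a partner. The forecaster reasoned that nitrile oxides were small, reactive dipoles and that their change from linear to bent would cost little. The substituents were expected to favour the addition overall. The forecaster expected the trade of two pi bonds for two sigma bonds to make the reaction energy strongly negative. The lost delocalisation of the ring should cost something, and the fused product should carry a mild penalty.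

How high is the barrier? The setting, unless another is named: electronic energy, ωB97M-V/def2-TZVP//B3LYP-D3(BJ)/def2-SVP, the gas phase, with a barrier measured from the separated molecules. The calculation finds a 10.1 kcal/mol barrier above the separated molecules, in electronic energy at ωB97M-V/def2-TZVP//B3LYP-D3(BJ)/def2-SVP in the gas phase. The blind forecast of 12.0 kcal/mol for the barrier in electronic energy above the separated molecules at ωB97M-V/def2-TZVP//B3LYP-D3(BJ)/def2-SVP in the gas phase came out 1.9 kcal/mol too high, which counts as a hit.

What happens to that number when the kind of energy changes? Zero-point energy comes in first, with a 10.5 kcal/mol barrier above the separated molecules, in electronic energy with zero-point energy at ωB97M-V/def2-TZVP//B3LYP-D3(BJ)/def2-SVP in the gas phase. The enthalpy of activation is the heat taken up in going from the reactants to the saddle point at constant pressure. Its value is a 10.2 kcal/mol barrier above the separated molecules, in enthalpy at ωB97M-V/def2-TZVP//B3LYP-D3(BJ)/def2-SVP in the gas phase. Free energy comes next, with a 24.5 kcal/mol barrier above the separated molecules, in free energy (harmonic, 1 atm) at ωB97M-V/def2-TZVP//B3LYP-D3(BJ)/def2-SVP in the gas phase. The treatment of the low modes brings a 24.9 kcal/mol barrier above the separated molecules, in free energy (low modes after Grimme, 1 atm) at ωB97M-V/def2-TZVP//B3LYP-D3(BJ)/def2-SVP in the gas phase. A change of standard state brings a 22.6 kcal/mol barrier above the separated molecules, in free energy (harmonic, 1 M) at ωB97M-V/def2-TZVP//B3LYP-D3(BJ)/def2-SVP in the gas phase. The final combination is a 23.1 kcal/mol barrier above the separated molecules, in free energy (low modes after Grimme, 1 M) at ωB97M-V/def2-TZVP//B3LYP-D3(BJ)/def2-SVP in the gas phase.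

What do other levels make of the same structures? One set of structures, the saddle point and the minima on both sides as optimised at B3LYP-D3(BJ)/def2-SVP, gives a barrier in electronic energy above the separated molecules in the gas phase of 4.9 kcal/mol at B3LYP-D3(BJ)/def2-SVP, 3.6 kcal/mol at B3LYP-D3(BJ)/6-31G(d), 13.1 kcal/mol at M06-2X/def2-TZVP, 8.7 kcal/mol at ωB97X-D/def2-SVP and 10.1 kcal/mol at ωB97M-V/def2-TZVP. Taken one at a time, set against B3LYP-D3(BJ)/def2-SVP, B3LYP-D3(BJ)/6-31G(d)//B3LYP-D3(BJ)/def2-SVP lowers the barrier, counted from the separated molecules, by 1.3 kcal/mol; both barriers are in electronic energy in the gas phase. Next, set against B3LYP-D3(BJ)/def2-SVP, ωB97X-D/def2-SVP//B3LYP-D3(BJ)/def2-SVP raises the barrier, counted from the separated molecules, by 3.8 kcal/mol; both barriers are in electronic energy in the gas phase. Then, set against B3LYP-D3(BJ)/def2-SVP, M06-2X/def2-TZVP//B3LYP-D3(BJ)/def2-SVP raises the barrier, counted from the separated molecules, by 8.2 kcal/mol; both barriers are in electronic energy in the gas phase.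

Where does the step lead? It ends with a reaction energy that comes to -41.0 kcal/mol between the minima at the two ends of the path, in electronic energy at ωB97M-V/def2-TZVP//B3LYP-D3(BJ)/def2-SVP in the gas phase. Beside that stands a reaction energy that comes to -31.8 kcal/mol between the minima at the two ends of the path, in electronic energy at B3LYP-D3(BJ)/def2-SVP in the gas phase. The calculation also has a reaction energy that comes to -45.9 kcal/mol between the separate, relaxed molecules of the two sides, in electronic energy at ωB97M-V/def2-TZVP//B3LYP-D3(BJ)/def2-SVP in the gas phase. The blind forecast of -38.0 kcal/mol for the reaction energy in electronic energy between the separate, relaxed molecules of the two sides at ωB97M-V/def2-TZVP//B3LYP-D3(BJ)/def2-SVP in the gas phase came out 7.9 kcal/mol too high.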